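Take the structures as drawn, class: `[N:3]1(CCC(CC1)C)CC[C@H]1CCCCN1S(c1cccc2ccccc21)(=O)=O.[Br:1][CH2:2]C=C>>C=C[CH2:2][N@+:3]1(CC[C@H]2CCCCN2S(=O)(=O)c2cccc3ccccc23)CC[C@H](C)CC1.[Br-:1]`. On the left, N3 carries three carbons, two of them in a ring. That ring has six atoms and bears a methyl group. The third carbon opens a two-carbon chain to a second ring of six atoms, whose nitrogen bears a sulfonyl group with a naphthalene on it. In the allyl bromide, C2 is a methylene group carrying Br1 on one side and a vinyl group on the other. The new bond is N3-C2, and C2-Br1 breaks. In the products, N3 bears four carbons and a positive charge, and Br1 is bromide. As drawn, the step is a substitution of halide by a tertiary amine.

What do you quote as the barrier of this one saddle point? In which kind of energy, and counted from where? For the numbers here, counting starts at the isolated molecules, in gas-phase electronic energy, if nothing else is said. Behind both geometries and energies stands OrbMol v2 (a neural network potential). How high is the saddle point, then? The step has a barrier that comes to 14.0 kcal/mol above the separate molecules, in electronic energy. The path began from one initial conformer.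

What happens when you leave the bare electronic energy? In the treatment of low modes after Grimme, each vibration's entropy lies between that of a harmonic oscillator and that of a free rotor, the softer the vibration the closer to the rotor, while zero-point energy and enthalpy stay harmonic. Free energy (298 K and 1 atm, Grimme's treatment of low modes) instead of electronic energy raises the barrier from the separate molecules by 16.2 kcal/mol. The step then has a barrier that comes to 30.2 kcal/mol above the isolated molecules, in free energy.

Now take the other question, the place where the count begins. You have two zeros for one saddle point. How far apart do they lie? Counting from the complex of both partners instead of the separate molecules adds 8.5 kcal/mol to the electronic barrier. On that second zero this step has a barrier that comes to 22.5 kcal/mol above the complex of both partners, in electronic energy. Change the kind of energy once more and you reach a barrier that comes to 24.2 kcal/mol above the partners' complex, in free energy. The potential was built to copy ωB97M-V with def2-TZVPD.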